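At the reactant end of the path nothing has been joined yet, and all we have in hand is two molecules: the sulfine `CC(=O)/[CH:1]=[S+:8]/[O-:3]` and the alkene `C[C:7](C)=[CH:6]CC#N`. Written as one line, the step is `CC(=O)/[CH:1]=[S+:8]/[O-:3].C[C:7](C)=[CH:6]CC#N>>CC(=O)[C@H:1]1[S:8][O:3][C:7](C)(C)[C@H:6]1CC#N`. As drawn, from left to right, this step is a 1,3-dipolar cycloaddition of a sulfine (a thiocarbonyl oxide) to an alkene. This sulfine has two forms, and this step starts from the one with the larger group on carbon across from the oxygen; its barrier and reaction energy count from that form alone.

Start with what the drawing tells us. In the sulfine, C1 carries one hydrogen and an acetyl group and is double-bonded to S8, and S8 carries O3; the formal positive charge is on S8 and the formal negative charge on O3. In the alkene, C7 carries two methyl groups, C6 carries one hydrogen and a cyanomethyl group, and the double bond is C6-C7.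

Comparing the two sides of the line, two bonds form. C1-C6 is a new bond from the carbon with the acetyl group to the alkene carbon with the cyanomethyl group, and O3-C7 is a new bond from the oxygen to the carbon with the two methyl groups. C1-S8 drops to a single bond, and C6-C7 drops to a single bond. S8 stands between C1 and O3 in both drawings and stays bonded to both. The new ring has five atoms: C1, S8, O3, C7 and C6, in that order around it. The acetyl group stays on C1 and the cyanomethyl group stays on C6, and both of these carbons become stereocentres in the drawn ring.

What follows is electronic energy at B3LYP-D3(BJ)/def2-SVP in the gas phase, with each barrier counted from the complex of the two partners, wherever nothing else is named. By bond order is meant the Wiberg bond order in the IAO basis.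

The atoms to watch are C1 and C6, and O3 and C7. Where do C1-C6 and O3-C7 stand near the start of the stretch? At 3% of the stretch of the path in which the bonds change, the electronic energy at B3LYP-D3(BJ)/def2-SVP in the gas phase is 9.2 kcal/mol above the complex of the two partners, with C1-C6 at 2.71 Å (bond order 0.07), O3-C7 at 2.61 Å (0.05).

How high is the barrier to closing the ring? The calculation gives a barrier that comes to 17.0 kcal/mol above the complex of the two partners, in electronic energy at B3LYP-D3(BJ)/def2-SVP in the gas phase. Beside it stands a barrier that comes to 24.7 kcal/mol above the complex of the two partners, in electronic energy at ωB97M-V/def2-TZVP//B3LYP-D3(BJ)/def2-SVP in the gas phase.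

Where does the transition state lie? The transition state is reached at 45% of the stretch of the path in which the bonds change. Is that transition state early or late? Early or late is judged here by the bond orders: on average the two forming bonds have come 34% of their way at the transition state (early under 40%, late over 60%), which makes it early; the place on the way, in per cent of the stretch, is a second measure. In the calculation the transition state is endo, with the acetyl carbonyl group s-cis to the reacting C1-S8 double bond, and the reacting atoms form a ring of five atoms there. Along the path the bonds change in one stage.

Now back to C1 and C6, and to O3 and C7. Where do C1-C6 and O3-C7 stand near the close of the stretch? At 99% of the stretch of the path in which the bonds change, the electronic energy at B3LYP-D3(BJ)/def2-SVP in the gas phase is 21.6 kcal/mol below the complex of the two partners, with C1-C6 at 1.64 Å (bond order 0.94), O3-C7 at 1.59 Å (0.85). The point at 99% of that stretch is not the path's end: its energy stands 6.7 kcal/mol above the minimum at the product end of the path. The whole step has a reaction energy of -28.3 kcal/mol between the minima at the two ends of the path, in electronic energy at B3LYP-D3(BJ)/def2-SVP in the gas phase.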